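Which bonds are made and which are lost when the two molecules of `CC(=O)[C:6]#[N+:8][O-:1].C[C:9]#[C:3]c1cccnc1>>CC(=O)[c:6]1[n:8][o:1][c:3](-c2cccnc2)[c:9]1C` become one?

As drawn, from left to right, this step is a 1,3-dipolar cycloaddition of a nitrile oxide to an alkyne.

Two bonds have to be made, C6-C9 and O1-C3, and the drawing marks no bond as breaking outright. Two triple bonds are lost as triple bonds: C6-N8 in the nitrile oxide and C9-C3 in the alkyne, each of which is a ring bond in the product. The nitrile oxide supplies the chain C6, N8, O1, with a positive formal charge on N8 and a negative one on O1. Its carbon end, C6, carries an acetyl group. The alkyne supplies C9 and C3. C9 carries a methyl group, and C3 carries a pyridine ring, attached through the ring carbon next but one to the ring nitrogen. Of the two ways of pairing the ends, the drawing has the one in which the carbon with the acetyl group meets the carbon with the methyl group, and the oxygen meets the carbon with the pyridine ring. The product is one neutral molecule, an isoxazole: a ring of five atoms, C6, N8, O1, C3 and C9, with no formal charge on N8 or O1. The three groups stand on three neighbouring ring carbons, the methyl-bearing one in the middle.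

Throughout this class two molecules become one; a reaction energy here is the product side's energy less the reactant side's, taken between the separate, relaxed molecules of the two sides; the geometries, the harmonic frequencies and the energies all come from one level, B3LYP-D3(BJ)/def2-SVP in the gas phase; 298.15 K, every species an ideal gas at 1 atm. This step has an electronic reaction energy of -81.8 kcal/mol; in free energy it stands at -61.8 kcal/mol: a correction of +20.0 kcal/mol. By itself the entropy term is +16.9 kcal/mol: of two molecules' translation and rotation only one molecule's is left in the product; the remaining +3.1 kcal/mol of the correction comes from zero-point energy and thermal enthalpy. Whatever the class, over 22,021 computed steps in which two molecules become one, the largest with 28 non-hydrogen atoms, the corrections have their median at +18.1 kcal/mol; +16.1 kcal/mol to +19.7 kcal/mol holds four in five; without a class to go by, the estimate is the electronic reaction energy plus 18.1 kcal/mol, give or take 2.0 kcal/mol. That count is mostly of cycloadditions, though, and a whole class of any kind can lie outside its margin, often at about 15 kcal/mol. Counting this class alone, 231 steps give a median correction of +18.6 kcal/mol, four in five between +17.1 kcal/mol and +20.4 kcal/mol; this step lies inside that range. Knowing the class sharpens the estimate: add 18.6 kcal/mol to the electronic reaction energy of a further step to reach the one in free energy, margin 1.8 kcal/mol, as far as that range reaches from the median; the margins told here describe the correction's spread, not the reaction energy's accuracy. This step by the coarser rule: -63.7 kcal/mol, against -61.8 kcal/mol from the calculation, a gap of 1.9 kcal/mol, inside that rule's margin of 2.0 kcal/mol. The class's rule on this step: -81.8 kcal/mol plus 18.6 kcal/mol gives -63.2 kcal/mol, 1.4 kcal/mol from the computed -61.8 kcal/mol, inside the class's margin of 1.8 kcal/mol; the nearer estimate is the class's.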